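We put the reaction on the board as drawn: `C[S@:7](=[O:4])[CH2:8][CH2:5]C(F)(F)F>>C[S:7][OH:4].FC(F)(F)[CH:5]=[CH2:8]`. Among the atoms of the sulfinyl group and its carbon chain, whose charge turns more negative than any other on the way to the transition state?

We have a methyl sulfoxide whose sulfur also holds a two-carbon chain that ends in a trifluoromethyl group. The products as drawn are a sulfenic acid and an alkene bearing the trifluoromethyl group. H5-O4 forms, while H5-C5 and C8-S7 break. We keep in view the sulfenic acid and the alkene beyond the saddle point: where the path ends, the product molecules lie side by side in one complex.

The IAO charges on the named atoms, at B3LYP-D3(BJ)/def2-SVP, in e, each at the reactant end of the path, at the transition state and at the product end: H5 0.18, 0.25, 0.34; C5 -0.29, -0.35, -0.21; C8 -0.38, -0.26, -0.23; S7 1.05, 0.69, 0.34; O4 -0.87, -0.67, -0.63. S7 is the sulfur of the sulfinyl group, bonded to the methyl carbon, to O4 and to the methylene carbon C8, and among the named atoms S7 has become more negative by 0.36 e on the way to the transition state, more than any other. O4 is the oxygen drawn with a double bond to that sulfur, the atom that receives H5, and on the way to the transition state O4 has become more positive by 0.20 e: the largest such shift among the named atoms.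

The Wiberg bond orders (IAO basis, at B3LYP-D3(BJ)/def2-SVP) of the bonds that change, besides S7-O4, which goes from double to single in the drawing, again at the reactant end of the path, the transition state and the product end: H5-O4 0.02, 0.47, 0.84; H5-C5 0.91, 0.40, 0.01; C8-S7 0.84, 0.48, 0.02; C5-C8 1.02, 1.34, 1.93. The synchronicity at the transition state is 0.92: it is counted only over the bonds that form or break (H5-O4, H5-C5 and C8-S7), not over those that only change their order, and 1 would mean that all of them have gone through the same share of their change in bond order. H5-C5 and H5-O4 make up 52% and 48% of the stretching of the three forming and breaking bonds in the transition state's imaginary mode (1262i cm-1): the largest shares. On our drawing S7 is an end of neither H5-C5 nor H5-O4; it sits next to H5-O4, being bonded to O4, and it is separated from C5 by the methylene carbon C8. For the cleavage of the sulfoxide into the sulfenic acid and the alkene the calculation gives a barrier in electronic energy above the reactant at its lowest located minimum at ωB97M-V/def2-TZVP//B3LYP-D3(BJ)/def2-SVP in the gas phase that comes to 33.9 kcal/mol.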